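How high is the barrier here? Let us put the molecule on the board: `C1CC[CH2:3][N:6]([C:4]([N:7]2[C@@H:1](CCCC2)C(=O)Nc2noc(C(C)(C)C)c2)=[O:2])[CH2:5]1`. We read the moving part off the labels: C4 carries O2, N7 and N6, and N6 closes a piperidine ring through C3 and C5. N7 sits in another piperidine ring, whose C1 bears an amide arm ending in a tert-butyl isoxazole. No bond forms or breaks: this is a rotation around the carbon-nitrogen bond in a urea. We turn N6 and its ring about C4-N6, and we watch C3 and C5 as our markers. The structures and energies were obtained with OrbMol v2, which is a neural network potential.

The forecaster had the drawing, the type of step and a note on the start, and no number. The forecaster saw the turn carrying the ring on N6 across the carbonyl, through a geometry where the lone pair of N6 left alignment with the carbonyl system. The barrier was judged smaller than in a simple amide, because both nitrogens already shared the carbonyl and N7 could donate harder once N6 let go. The forecaster also reasoned that the substituents crowding the urea had already twisted the ground state and puckered both nitrogens, and that turning would ease the clash between the rings. Against this stood the substituent at C1, whose amide arm likely donated a hydrogen bond to O2, holding that side rigid and polarising the carbonyl in a way that slightly strengthened the double-bond character at N6. The forecaster settled on a moderate barrier, with start and end about equal in energy. At the transition state the forecaster pictured N6 clearly pyramidal and the axis stretched to an almost pure single bond.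

The measure is gas-phase electronic energy, from the starting form, where nothing else is named. The calculation gives us a saddle point 4.1 kcal/mol above the start in electronic energy. One starting conformer lies behind the barrier. The guess of 10.0 kcal/mol for the barrier in electronic energy was 5.9 kcal/mol too high. Beside it we write 4.4 kcal/mol as the free energy of activation at 298 K and one atmosphere (low modes after Grimme). End minus start comes to -0.2 kcal/mol in electronic energy, and the two count as level. The free energy of the step at 298 K comes to -0.2 kcal/mol. OrbMol v2 was trained to match ωB97M-V with def2-TZVPD.

Now we follow the atoms along the path. C3 and C5 trade places: C3 is on the side of O2 before the turn, C5 after the turn. Before the turn the dihedral angle O2-C4-N6-C3 is about 10°, at the transition state 58°, after the turn about 125°. The torsion O2-C4-N6-C5 moves from about -130° before the turn to -71° in the transition structure and to about -15° after the turn. At the transition state C3 and C5 straddle the carbonyl plane and lean toward O2. C4-N6 comes to 1.43 Å in the transition state, against 1.39 Å before the turn and 1.39 Å after the turn. For the axis at the saddle point the forecast stood at 1.45 Å, 0.02 Å too long. The total of the bond angles around N6 moves from 348° through about 340° at the saddle to 349°. C4-O2 keeps the value 1.22 Å from start to end. N7-C4 turns as well on the way. Before the turn the tilt about N7-C4, counted from flat, is about 35°, at the transition state about 5°, after the turn about 35°. Just one of the two ways over the top was calculated.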